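Which bonds break, and which change their drawn order, in `CCS[C@H]1C[C@@H:8]2[C:2](=O)[O:7][C@H:3]1[CH:9]=[CH:5]2>>O=[C:2]=[O:7].CCS[C@H]1C[CH:8]=[CH:5][CH:9]=[CH:3]1`?

As drawn, from left to right, this step is a retro-Diels-Alder loss of carbon dioxide from the bicyclic adduct of a 2-pyrone and an alkene.

C8-C2 and C3-O7 are the two bonds that break. No bond forms between atoms that stand apart in the reactant. There, C8 and C3 are the bridgehead carbons, joined by three bridges of two atoms each. The first bridge is the ester unit, with C2 on C8 and O7 on C3. The second is the alkene unit, with C5 on C8 and C9 on C3. The third is saturated: a methylene group on C8 and, on C3, a carbon that bears the ethylthio group. C8 and C3 each carry one hydrogen. C2 carries the carbonyl oxygen, and O7-C2 rises to a double bond, which gives `O=C=O`. C5-C9 drops to a single bond, and C8-C5 and C9-C3 each rise to a double bond. What remains is the six-membered ring of the cyclohexadiene `CCS[C@@H]1C=CC=CC1`.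

All barriers rest on electronic energies from B3LYP-D3(BJ)/def2-SVP; nothing was optimised in a solvent model: the gas-phase geometries are kept, and the energy in such a model is computed on them as they are; the zero of every barrier is the reactant at its lowest located minimum. In the gas phase this step's barrier is 29.9 kcal/mol; in a conductor-like polarizable continuum model of acetonitrile it is 27.3 kcal/mol: the change of medium shifts the barrier by -2.6 kcal/mol. In the class as counted, 400 steps, eight of ten shifts lie from -2.4 kcal/mol to -0.8 kcal/mol, around a median of -1.8 kcal/mol; this step belongs to those counted and lies below that span. For a further step that belongs to this class, the class's rule gives that step's barrier in the conductor-like model of acetonitrile as the one in the gas phase less 1.8 kcal/mol, in most cases within 1.0 kcal/mol (so far does the span reach from its median); the margin is as wide as the shift scatters in the class and says nothing of a model's accuracy; at 1.0 kcal/mol the margin is over half of the median's 1.8 kcal/mol: the rule says which way the barrier shifts rather than how far. This step's barrier by the rule is 29.9 kcal/mol less 1.8 kcal/mol, which is 28.1 kcal/mol; the calculation in the conductor-like model of acetonitrile gives 27.3 kcal/mol; the gap, 0.8 kcal/mol, lies inside the margin; the barrier in the gas phase, left as it is, lies 2.6 kcal/mol from the value computed in the conductor-like model of acetonitrile; a step past the span's end nearer the median may still be inside the margin, which goes by the longer side.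

How often such an estimate holds was counted on some computed cases of the class; for further cases it may hold less often.

With the geometries unchanged, a better level, ωB97M-V/def2-TZVP, gives this step a gas-phase barrier of 37.6 kcal/mol.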